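The forecaster worked from the drawing alone: the structures and the bonds that change, with every computed energy and distance hidden from it. The step as drawn is `CC(C)(C)[n:3]1[n:9][n:2][c:8](C(F)(F)F)[n:5]1>>CC(C)(C)[N-:3][N+:5]#[C:8]C(F)(F)F.[N:9]#[N:2]`. As drawn, from left to right, this step is a loss of dinitrogen from a 2,5-disubstituted tetrazole to a nitrile imine.

The drawing can be read atom by atom. The five-membered ring runs from N3 to N9, on to N2, C8 and N5, and back to N3. N3 carries the tert-butyl group and C8 carries the trifluoromethyl group, and each group stays on its atom on the product side. Two ring bonds break, C8-N2 and N3-N9. That frees N9 and N2 as dinitrogen, drawn with a triple bond. N3, N5 and C8 remain connected as a chain, with a formal negative charge on N3, a formal positive charge on N5 and a triple bond drawn between N5 and C8. The drawing leaves three things open: the height of the barrier, the length of each breaking bond at the transition state, and the position of that transition state along the path.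

The forecaster reasoned that the ring would have to give up its stabilization before the dinitrogen fragment could gain its own. It reasoned that this loss would set the height of the barrier. The forecaster thought that the trifluoromethyl group on C8 would drain density from that carbon and make C8-N2 harder to stretch. The forecaster argued that the great stability of the emerging dinitrogen would drive the cleavage of N3-N9. It expected each bond to be stretched beyond its ring value and still unsevered at the transition state, with C8-N2 the longer of the two. The forecaster judged that the nitrile imine would be less stabilized than the ring. From this it concluded that the transition state would be central.

The question of height comes first. As to energies, unless the sentence names something else, read every energy as electronic energy at PBE0-D3(BJ)/def2-TZVP on geometries from B3LYP-D3(BJ)/def2-SVP in the gas phase and every barrier as measured from the reactant at its lowest located minimum. Across the step as a whole, the calculation has a reaction energy of 30.5 kcal/mol at PBE0-D3(BJ)/def2-TZVP//B3LYP-D3(BJ)/def2-SVP in the gas phase, in electronic energy, between the separate, relaxed molecules of the two sides. For the climb to the transition state, it gives a barrier of 51.3 kcal/mol at PBE0-D3(BJ)/def2-TZVP//B3LYP-D3(BJ)/def2-SVP in the gas phase, in electronic energy, above the reactant at its lowest located minimum. The blind forecast of 47.0 kcal/mol for the barrier in electronic energy above the reactant at its lowest located minimum at PBE0-D3(BJ)/def2-TZVP//B3LYP-D3(BJ)/def2-SVP in the gas phase turned out 4.3 kcal/mol too low.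

The geometry of the ring is the next matter. Take the breaking carbon-nitrogen bond: the optimised structures have C8-N2 at 1.35 Å at the reactant end of the path and C8-N2 at 1.79 Å at the transition state. The forecast of 2.10 Å for C8-N2 turned out 0.31 Å too long. The breaking nitrogen-nitrogen bond appears on the computed path with N3-N9 at 1.33 Å at the reactant end of the path and N3-N9 at 2.28 Å at the transition state. The forecast of 1.90 Å for N3-N9 turned out 0.38 Å too short.

Distances alone leave open how far the bonding has changed, and bond orders and charges speak to that. Here the charges are IAO charges and the bond orders are of Wiberg's kind, in the IAO basis, at B3LYP-D3(BJ)/def2-SVP. The two breaking bonds show a bond order of 0.52 for C8-N2 at the transition state and a bond order of 0.27 for N3-N9. Within the chain and the departing pair, the same structure has a bond order of 1.78 for C8-N5, a bond order of 1.56 for N5-N3 and a bond order of 2.57 for N9-N2. The charges can be read atom by atom as well. The calculation places 0.14 e on N3 at the reactant end of the path and -0.17 e on N3 at the transition state. On the departing pair it places -0.19 e on N2 at the reactant end of the path and -0.02 e on N2 at the transition state.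

What remains is the course of the path and the place of the saddle point on it. The path runs in two stages through a single transition state, with no minimum between them. As for the sequence, along the path N3-N9 changes before C8-N2. In terms of progress, C8-N2 has made 62% of its change in bond order at the transition state, and N3-N9 has made 80% of its change in bond order. On average the two breaking bonds stand at 71% of their change in bond order. The blind forecast that the transition state would be central does not hold: this is a late transition state. On the same geometries the more reliable ωB97M-V/def2-TZVP gives this step a reaction energy of +26.0 kcal/mol.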